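Note to self, the step as drawn: `CO[c:9]1o[cH:3][cH:1][cH:5]1.Clc1cccc(C[CH:2]=[O:6])c1>>CO[C@:9]12O[C@H:3]([CH:1]=[CH:5]1)[O:6][C@@H:2]2Cc1cccc(Cl)c1`. The forecaster thought at once of the ring as a diene, with C9 and C3 as its ends, and of the aldehyde's carbon-oxygen double bond as the dienophile. As drawn, from left to right, this step is a hetero-Diels-Alder reaction of a diene with a heterodienophile. Partner A is `CO[c:9]1[cH:5][cH:1][cH:3]o1`, which bears C1, C3, C5 and C9, and partner B is `[O:6]=[CH:2]Cc1cccc(Cl)c1`, which bears C2 and O6.

Reading the drawing: C9 bears the methoxy group and is bonded to the ring oxygen, C3 is the other carbon bonded to that oxygen, and C5 and C1 link them on the far side. C2 is the aldehyde carbon, O6 is its oxygen, and a methylene joins C2 to the chlorinated benzene ring. Two bonds form, C9-C2 and C3-O6. In the drawn product, C5-C1 rises to a double bond, and C2-O6 drops to a single bond.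

The forecaster reasoned that the ring would have to give up its delocalization and that the aldehyde would bring no activation of its own. The methoxy group should lower the climb somewhat, but nothing would catalyse the step. The forecaster judged the barrier from these points. On the lengths, the forecaster reasoned that C2 would be the electrophilic end of the carbonyl. It argued that the donor character of C9 would be partly hidden behind the methoxy oxygen, and that C3 would be the more nucleophilic end. The bond to O6 should then be the tighter one, and C9-C2 should be long because C9 would become a ketal carbon. The forecaster reasoned that the ring would lose only part of its delocalization at the saddle point, and it concluded that the transition state would be central.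

Energies next: unless the sentence names something else, read every energy as electronic energy at ωB97M-V/def2-TZVP on geometries from B3LYP-D3(BJ)/def2-SVP in the gas phase and every barrier as measured from the separated molecules. Start with the cost of reaching the saddle point. The 31.0 kcal/mol of electronic energy to distort partner A, the 19.6 kcal/mol of electronic energy to distort partner B and the electronic interaction energy of -30.0 kcal/mol between them add up to the barrier of 20.6 kcal/mol in electronic energy above the separated molecules at B3LYP-D3(BJ)/def2-SVP in the gas phase. The number to judge comes now: the step faces a 23.5 kcal/mol barrier at ωB97M-V/def2-TZVP//B3LYP-D3(BJ)/def2-SVP in the gas phase, in electronic energy, above the separated molecules. The blind forecast of 27.0 kcal/mol for the barrier in electronic energy above the separated molecules at ωB97M-V/def2-TZVP//B3LYP-D3(BJ)/def2-SVP in the gas phase came out 3.5 kcal/mol too high. Across the whole step the calculation has a reaction energy of -2.3 kcal/mol at ωB97M-V/def2-TZVP//B3LYP-D3(BJ)/def2-SVP in the gas phase, in electronic energy, between the separate, relaxed molecules of the two sides.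

Now the geometry. This is the endo path. The optimised structure has C9-C2 at 1.94 Å at the transition state. The forecast of 2.35 Å for C9-C2 came out 0.41 Å too long. The other new bond comes in as C3-O6 at 1.98 Å. The forecast of 2.05 Å for C3-O6 came out 0.07 Å too long, which counts as a hit. For scale, take C9-C2 at 1.58 Å at the product end of the path and C3-O6 at 1.45 Å.

How far have the bonds come? Here by bond order is meant the Wiberg bond order in the IAO basis, by charge the IAO charge, at B3LYP-D3(BJ)/def2-SVP. The bond order of C9-C2 at the transition state, 0.53, is larger than that of C3-O6, 0.38. The old ring carries C5-C1 with a bond order of 1.61 at the transition state, C9-C5 with a bond order of 1.16 and C1-C3 with a bond order of 1.24. The old carbonyl stands as C2-O6 with a bond order of 1.36. For the charges, compare both ends of the comparison atom by atom: the carbonyl carbon has 0.28 e on C2 at the reactant end of the path and 0.11 e on C2 at the transition state. Its oxygen has -0.37 e on O6 at the reactant end of the path and -0.47 e on O6 at the transition state. The diene ends show 0.36 e on C9 at the reactant end of the path and 0.33 e on C9 at the transition state, then -0.03 e on C3 at the reactant end of the path and 0.18 e on C3 at the transition state.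

The saddle point has a single imaginary frequency of 542i cm-1, and of the stretching of the two forming bonds in the imaginary mode, C9-C2 makes up 60%. In terms of progress, C9-C2 stands at 58% of its change in bond order at the transition state, and C3-O6 stands at 42% of its change in bond order. The calculation also gives a synchronicity of 0.84 at the transition state. Across the pair, the two forming bonds have made 50% of their change in bond order on average at the transition state. The blind forecast that the transition state would be central holds: the saddle point is central.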